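`CC[N:2]=[N+:7]=[N-:6].CO[C:4]1=[CH:5]CCC1=O`

Five atoms make the ring I have to watch: N2, N7, N6, C4 and C5. Three are nitrogens of the azide, two are carbons of the alkene. I write the step down as drawn: `CC[N:2]=[N+:7]=[N-:6].CO[C:4]1=[CH:5]CCC1=O>>CC[N:2]1[N:7]=[N:6][C@:4]2(OC)C(=O)CC[C@H:5]12`.

The step drawn here, read from left to right, is a 1,3-dipolar cycloaddition of an azide to an alkene.

I take the azide. N2 carries the ethyl group. N7 is the middle nitrogen and bears the formal plus charge. N6 is the terminal nitrogen and bears the formal minus charge. N2 is double-bonded to N7, and N7 is double-bonded to N6.

Now the other molecule. It has a five-membered carbon ring with a ketone in it. C4 carries the methoxy group and is bonded to the ketone carbon. C5 carries one hydrogen and is bonded to a methylene group. C4 and C5 share the double bond of that ring.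

Now the right-hand side. N2 is bonded to C5. N6 is bonded to C4. Two bonds form, then: N2-C5 and N6-C4. Each joins a nitrogen to a carbon. N2-N7 drops to a single bond. C5-C4 drops to a single bond. The ethyl group stays on N2, and the methoxy group stays on C4. The product holds a new five-membered ring of three nitrogens and two carbons, fused to the carbon ring.

I need a convention for the numbers. Unless something else is named, barriers are counted from the complex of the two partners and given in electronic energy, in the gas phase, at B3LYP-D3(BJ)/def2-SVP. By bond order is meant the Wiberg bond order in the IAO basis, by charge the IAO charge.

I put my eye on N2-C5 and N6-C4. 2% of the way along the stretch of the path in which the bonds change, the electronic energy at B3LYP-D3(BJ)/def2-SVP in the gas phase lies 9.5 kcal/mol above the complex of the two partners; N2-C5 measures 2.41 Å (bond order 0.08), N6-C4 measures 2.68 Å (0.04).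

Where does the transition state lie? 36% of the stretch of the path in which the bonds change lies before the transition state. How far have the two forming bonds come there? At the transition state the two forming bonds stand, on average, at 35% of their change in bond order; under 40% counts as early and over 60% as late, so it is early; the per cent of the stretch measures something else, the place on the way. How high is it? The calculation gives a barrier that comes to 19.1 kcal/mol in electronic energy above the complex of the two partners at B3LYP-D3(BJ)/def2-SVP in the gas phase. Beside it I set a barrier that comes to 22.9 kcal/mol in electronic energy above the complex of the two partners at ωB97M-V/def2-TZVP//B3LYP-D3(BJ)/def2-SVP in the gas phase. The path has a single stage.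

Beyond the transition state I read N2-C5 and N6-C4 again. 50% of the way along the stretch of the path in which the bonds change, the electronic energy at B3LYP-D3(BJ)/def2-SVP in the gas phase lies 16.0 kcal/mol above the complex of the two partners; N2-C5 measures 1.80 Å (bond order 0.64), N6-C4 measures 2.24 Å (0.38). The point at 50% of that stretch is not the path's end: its energy stands 31.9 kcal/mol above the minimum at the product end of the path. The step carries a reaction energy of -15.9 kcal/mol in electronic energy between the minima at the two ends of the path at B3LYP-D3(BJ)/def2-SVP in the gas phase.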